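`C[N+:4](=[CH2:5])[CH-:7]/[CH:9]=[C:2](/C(F)(F)F)[CH3:6]`

The bond to be made, H6-C5, and the bond to be broken, H6-C6, have their carbon atoms labelled in `C[N+:4](=[CH2:5])[CH-:7]/[CH:9]=[C:2](/C(F)(F)F)[CH3:6]>>C[N:4]([CH3:5])/[CH:7]=[CH:9]\[C:2](C(F)(F)F)=[CH2:6]`. As drawn, from left to right, this step is a [1,6] shift of hydrogen from a methyl group, cis to the dipole on the far carbon of the vinyl group, to the methylene end of a vinyl azomethine ylide, giving an N-methyl-1-aminodiene. The reactant is the ylide: N4 carries the formal positive charge and C7 the formal negative charge. N4 bears a methyl group and is double-bonded to C5, a methylene carbon with two hydrogens; its third bond runs to C7. C7 and C9 each hold one hydrogen, and C9 is double-bonded to C2. C2 carries a trifluoromethyl group and C6, a methyl carbon, one of whose three hydrogens is H6. The product is a diene with no formal charge on any atom. C5 is now a methyl carbon on N4, whose three single bonds run to two methyl groups and to C7. C6 is a methylene carbon with two hydrogens. As drawn, C9-C7 rises to a double bond, C2-C9 drops to a single bond, C6-C2 rises to a double bond, and N4-C5 drops to a single bond. Across C9-C7, N4 and C2 stand cis. One set of geometries, optimised at B3LYP-D3(BJ)/def2-SVP, serves both levels; by reaction energy is meant the difference between the reactant and the product, each at its lowest located minimum; the comparison is of electronic energies in the gas phase. At B3LYP-D3(BJ)/def2-SVP this step's reaction energy is -16.7 kcal/mol; at ωB97M-V/def2-TZVP it is -21.6 kcal/mol: the reaction energy shifts by -4.9 kcal/mol. Within the class, over 127 counted steps, the same change of level shifts the reaction energy by -4.5 kcal/mol in the median, by -5.7 kcal/mol to -3.3 kcal/mol in eight of ten; this step is among those counted and lies inside that span. As to a further step of the class, take 4.5 kcal/mol off the value at B3LYP-D3(BJ)/def2-SVP, and the result estimates that step's reaction energy at ωB97M-V/def2-TZVP, allowing 1.2 kcal/mol, that span's farthest reach from its median; it is the shift's spread that the margin measures: how near either level comes to the true value is another matter. Applied to this step, the rule turns -16.7 kcal/mol into -21.2 kcal/mol (less 4.5 kcal/mol); the calculation at ωB97M-V/def2-TZVP has -21.6 kcal/mol, a gap of 0.4 kcal/mol, inside the margin; the rule aside, 4.9 kcal/mol separates the value at B3LYP-D3(BJ)/def2-SVP from the value at ωB97M-V/def2-TZVP.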